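A forecaster was shown the structures of one reaction step, the bonds that change, the level of theory and the medium, and was asked for a barrier, for the lengths of the changing bonds and for the look of the transition state. No number from any calculation was in its hands. The step as drawn is `[H]/[N:6]=[C:7](/[CH:8]=[CH:1]\C)[NH:2]C>>C[CH:1]([CH:8]=[C:7]=[NH:6])[NH:2]C`.

On the left, N2 carries a methyl group and a hydrogen and is bonded to C7. C7 also bears N6 through a double bond and is joined to C8, while C8 is linked by a double bond to C1, which carries the other methyl group. On the right, N2 is bonded to C1, and C8, C7 and N6 make up a cumulated chain. Reading the two sides against each other, N2-C1 forms and N2-C7 breaks, C8-C1 drops to a single bond and C7-C8 rises to a double bond. C7-N6 is drawn as a double bond on both sides.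

The forecaster reasoned that nitrogen would move in one concerted shift across the three-carbon unit of C7, C8 and C1. The forecaster thought that such a shift would have no favourable orbital pathway, so the barrier should be high. The forecaster argued that the nitrogen lone pair would help somewhat, but only somewhat. The forecaster judged the step endothermic because a conjugated amidine would give way to a ketenimine and an isolated amine. That cost should push the transition state late and lift the barrier further. For the geometry, the forecaster pictured a four-membered arrangement with N2 bridging C7 and C1 along a bent path. Both partial bonds should be long, and the forming N2-C1 bond should be somewhat shorter than the breaking N2-C7 bond. The forecaster concluded that the transition state would be late because the cumulation and the loss of conjugation would have to be substantially developed at the saddle point.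

Now to the calculation. For the energies, unless something else is named, an energy here is an electronic energy at ωB97M-V/def2-TZVP on geometries from B3LYP-D3(BJ)/def2-SVP in the gas phase, and a barrier is counted from the minimum at the reactant end of the path. The step carries a 19.8 kcal/mol reaction energy in electronic energy between the minima at the two ends of the path at ωB97M-V/def2-TZVP//B3LYP-D3(BJ)/def2-SVP in the gas phase. On the same path the calculation finds a barrier in electronic energy above the minimum at the reactant end of the path at ωB97M-V/def2-TZVP//B3LYP-D3(BJ)/def2-SVP in the gas phase that comes to 64.3 kcal/mol. The blind forecast of 46.0 kcal/mol for the barrier in electronic energy above the minimum at the reactant end of the path at ωB97M-V/def2-TZVP//B3LYP-D3(BJ)/def2-SVP in the gas phase came out 18.3 kcal/mol too low.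

The geometry comes next. For the bond being made, the path contains an N2-C1 distance of 1.46 Å at the product end of the path and an N2-C1 distance of 1.89 Å at the transition state. The forecast of 1.95 Å for N2-C1 came out 0.06 Å too long, which counts as a hit. For the bond being broken, the path starts from an N2-C7 distance of 1.39 Å at the reactant end of the path and reaches an N2-C7 distance of 1.54 Å at the transition state. The forecast of 2.05 Å for N2-C7 came out 0.51 Å too long. Side by side, N2-C7 at the transition state, 1.54 Å, is shorter than N2-C1, 1.89 Å. The forecast that N2-C1 would be the shorter of the two does not hold.

The electronic side of the step needs its own terms: by bond order is meant the Wiberg bond order in the IAO basis, by charge the IAO charge, at B3LYP-D3(BJ)/def2-SVP. On the receiving carbon, the path begins with a charge of -0.12 e on C1 at the reactant end of the path and passes through a charge of 0.06 e on C1 at the transition state. The migrating nitrogen starts with a charge of -0.34 e on N2 at the reactant end of the path and passes through a charge of -0.24 e on N2 at the transition state. The carbon it departs from has a charge of 0.24 e on C7 at the reactant end of the path and then a charge of 0.22 e on C7 at the transition state.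

The saddle point itself has a bond order of 0.56 for N2-C1 and a bond order of 0.85 for N2-C7. Along the chain, the same structure has a bond order of 1.26 for C8-C1, a bond order of 1.31 for C7-C8 and a bond order of 1.72 for C7-N6. N2-C1 has covered 55% of the way to its product bond order, and N2-C7 has covered 25% of the way to its product bond order. At the transition state, N2-C1 is further along than N2-C7, with a synchronicity of 0.62 at the transition state. Along the path N2-C1 changes before N2-C7, and the path runs in two stages through a single transition state, with no minimum between them. The two forming and breaking bonds have made 40% of their change in bond order on average at the transition state. As for the look of the saddle point, the blind forecast that the transition state would be late does not hold: this is a central transition state.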